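Which bonds have to change in `COC[C@H:7]1[CH:4]=[CH:1][CH2:5]1>>COC/[CH:7]=[CH:4]\[CH:1]=[CH2:5]`? C7-C5 breaks, and that is the one bond drawn as lost; the drawing shows no new bond between atoms that were apart. C7-C4 rises to a double bond, C1-C5 rises to a double bond, and C4-C1 drops to a single bond. The four-membered ring of the reactant is gone in the product, an open chain of C7, C4, C1 and C5, and the methoxymethyl group stays on C7. As drawn, from left to right, this step is an electrocyclic ring opening of a cyclobutene.

A barrier is always a barrier at some level. Where, then, do the structures come from? The saddle point and the minima on both sides were optimised at B3LYP-D3(BJ)/def2-SVP, and each other level here is a single point on those structures. Three things have to be known. How far does the barrier move when the level is exchanged and the structures are kept? How high is the barrier at each level? And what is the reaction energy at each of them? For all that comes, the level is B3LYP-D3(BJ)/def2-SVP in the gas phase, the energies are given in electronic energy and a barrier is counted from the reactant at its lowest located minimum, unless something else is named.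

What does the first single point do to the number? From B3LYP-D3(BJ)/def2-SVP to B3LYP/6-31G(d)//B3LYP-D3(BJ)/def2-SVP the barrier, counted from the reactant at its lowest located minimum, moves by 0.5 kcal/mol: the two values count as about the same; both barriers are in electronic energy in the gas phase. Each single point needs its own check, and the second comes next. From B3LYP-D3(BJ)/def2-SVP to B3LYP-D3(BJ)/6-31G(d)//B3LYP-D3(BJ)/def2-SVP the barrier, counted from the reactant at its lowest located minimum, moves by 0.9 kcal/mol: the two values count as about the same; both barriers are in electronic energy in the gas phase. The third single point is still open. From B3LYP-D3(BJ)/def2-SVP to M06-2X/def2-TZVP//B3LYP-D3(BJ)/def2-SVP the barrier, counted from the reactant at its lowest located minimum, rises by 2.5 kcal/mol; both barriers are in electronic energy in the gas phase.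

A shift tells how far, and it leaves open from what height. How high is the saddle point, then? The number that every shift starts from is a 36.1 kcal/mol barrier in electronic energy above the reactant at its lowest located minimum at B3LYP-D3(BJ)/def2-SVP in the gas phase. In the same order, the first single point gives a 36.6 kcal/mol barrier in electronic energy above the reactant at its lowest located minimum at B3LYP/6-31G(d)//B3LYP-D3(BJ)/def2-SVP in the gas phase. The second single point brings a 35.2 kcal/mol barrier in electronic energy above the reactant at its lowest located minimum at B3LYP-D3(BJ)/6-31G(d)//B3LYP-D3(BJ)/def2-SVP in the gas phase. The third brings a 38.6 kcal/mol barrier in electronic energy above the reactant at its lowest located minimum at M06-2X/def2-TZVP//B3LYP-D3(BJ)/def2-SVP in the gas phase.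

One question remains, and it concerns the two ends of the path: the ring against the open chain. What separates them in energy? The reference value is a reaction energy that comes to -11.0 kcal/mol in electronic energy between the reactant and the product, each at its lowest located minimum at B3LYP-D3(BJ)/def2-SVP in the gas phase. The first single point yields a reaction energy that comes to -10.9 kcal/mol in electronic energy between the reactant and the product, each at its lowest located minimum at B3LYP/6-31G(d)//B3LYP-D3(BJ)/def2-SVP in the gas phase. The second brings a reaction energy that comes to -11.1 kcal/mol in electronic energy between the reactant and the product, each at its lowest located minimum at B3LYP-D3(BJ)/6-31G(d)//B3LYP-D3(BJ)/def2-SVP in the gas phase. The third gives a reaction energy that comes to -9.0 kcal/mol in electronic energy between the reactant and the product, each at its lowest located minimum at M06-2X/def2-TZVP//B3LYP-D3(BJ)/def2-SVP in the gas phase.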